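Start with what sits on the reacting atoms, and read it straight off the drawing: `O=[C:7]=[CH2:6].O=[C:4]=[CH:9]Cl>>O=[C:7]1[CH2:6][C:4](=O)[C@@H:9]1Cl`.

As drawn, from left to right, this step is a [2+2] cycloaddition of two ketenes to a cyclobutane-1,3-dione.

What do you see on the left? The molecule `[CH2:6]=[C:7]=O` is ketene itself, a chain of oxygen, C7 and C6. C7 is the central carbon, with a double bond to oxygen on one side and a double bond to C6 on the other, and it bears no further group. C6 is a methylene end with two hydrogens. Now take the partner, `O=[C:4]=[CH:9]Cl`. Here the chain runs oxygen, C4, C9. C4 is the central carbon, and it too bears no further group. C9 carries one hydrogen and one chlorine, and that chlorine is the one substituent in the whole reaction.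

Which atoms have to join? Read the labels across the arrow. C6 of ketene meets C4 of its partner, and the new bond is C6-C4. C9 of the partner meets C7 of ketene, and the new bond is C7-C9. Each molecule thus offers its outer carbon to the central carbon of the other.

What becomes of the double bonds at these carbons? C6-C7 drops to a single bond, and C9-C4 drops to a single bond. The two carbon-oxygen double bonds stand on both sides of the arrow.

And what is new in the product, `O=[C:7]1[CH2:6][C:4](=O)[CH:9]1Cl`? A four-membered ring of carbon atoms has closed. C7 and C4 are its two carbonyl carbons, and C6 and C9 each link them. C6 keeps its two hydrogens, and C9 keeps its hydrogen and its chlorine.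

B3LYP-D3(BJ)/def2-SVP, gas phase, for energies, geometries and harmonic frequencies alike; in this class two molecules meet at the saddle point, and both barriers count from the separated molecules.

Vibrations keep half a quantum each even at absolute zero: the zero-point energy; its change on the way to the saddle point goes into the barrier.

A correction of +2.6 kcal/mol leads from 10.2 kcal/mol in electronic energy to 12.8 kcal/mol with zero-point energy.

Over 99 counted reactions of the class: a median of +1.2 kcal/mol, +0.7 kcal/mol to +1.7 kcal/mol for four in five.

What to try on a further reaction of the class: add 1.2 kcal/mol, allow a margin of 0.5 kcal/mol; at least four cases in five stayed inside that.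

For this reaction the sum is 11.4 kcal/mol, the computed barrier 12.8 kcal/mol: a gap of 1.4 kcal/mol, outside the margin.

How often such an estimate holds was counted on some computed cases of the class; for further cases it may hold less often.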